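Which bonds change in the step `C[C:7]1=[C:2](C)C[C:8](=O)[NH:9]1>>[H]/[N:9]=[C:7](\C)[C@@:2]1(C)C[C:8]1=O`, and how far does its barrier depend on the kind of calculation behind it?

On C7 sits a methyl group, and next to it stands N9, which bears a hydrogen. On C2 sits a second methyl group, and next to it stands an unlabelled methylene group. C8 is a carbonyl carbon, bonded to its oxygen, to N9 and to that methylene group. The reactant is a five-membered cyclic amide: its ring runs through C7, C2, the methylene carbon, C8 and N9, and a double bond joins C7 and C2. A class means here the same pattern of bonds that form, break or change their order, between the same elements; its members are steps of two public data sets, computed anew.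

In this step one bond forms, one breaks and two change their order. C8-C2 forms, a new bond from the carbonyl carbon to the methyl-bearing ring carbon across the methylene group. N9-C8 breaks, so the amide link is lost and the five-membered ring opens. N9-C7 rises to a double bond, and C7-C2 drops to a single bond. At the saddle point the reacting atoms form a ring of four atoms: C2, C7, N9 and C8.

New in the product `[H]/[N:9]=[C:7](\C)[C@@:2]1(C)C[C:8]1=O` is a three-membered ring of C2, the methylene carbon and C8, which makes it a cyclopropanone with its carbonyl oxygen on C8. C2 now bears four carbons, and one of them is C7 of an imine side chain, with a methyl group on C7 and a hydrogen on N9.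

The geometries come from B3LYP-D3(BJ)/def2-SVP; the barriers, electronic energies in the gas phase, count from the minimum at the reactant end of the path. -0.4 kcal/mol: by so much this step's barrier moves from M06-2X/def2-TZVP, 72.4 kcal/mol, to ωB97M-V/def2-TZVP, 72.0 kcal/mol. In its class, 196 steps computed alike, the same change comes to -1.6 kcal/mol in the median and to between -2.2 kcal/mol and 0.0 kcal/mol in eight of ten: this step lies inside that span. Add the class's median to a barrier at M06-2X/def2-TZVP: in eight of ten or more of these steps the sum lay within 1.6 kcal/mol of the barrier at ωB97M-V/def2-TZVP; on a next step of the class allow for as much. This step's own sum, 70.8 kcal/mol, misses its barrier at ωB97M-V/def2-TZVP by 1.2 kcal/mol: within the allowance; without the median added the miss is 0.4 kcal/mol; this step is one of the 196 steps counted.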